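The structures of `Fc1ccccc1[C:9]#[N+:4][O-:7].COC(=O)[C:8]#[C:2]C(F)(F)F>>COC(=O)[c:8]1[o:7][n:4][c:9](-c2ccccc2F)[c:2]1C(F)(F)F` place a different group on each carbon that is to react. C9, the carbon of the nitrile oxide `Fc1ccccc1[C:9]#[N+:4][O-:7]`, carries a benzene ring through one ring carbon, and the ring carbon next to that one bears a fluorine atom. Apart from this fluorophenyl group, C9 is bonded only to N4, and N4 is bonded in turn to O7; the formal positive charge stands on N4 and the formal negative charge on O7. Neither carbon of the alkyne `COC(=O)[C:8]#[C:2]C(F)(F)F` bears hydrogen. C8 carries the methyl ester group through the carbonyl carbon of the ester, and C2 carries the trifluoromethyl group, with its three fluorine atoms on one carbon. As drawn, from left to right, this step is a 1,3-dipolar cycloaddition of a nitrile oxide to an alkyne. The labels fix the connections. Two bonds form: C9-C2 joins the carbon of the nitrile oxide to the alkyne carbon that bears the trifluoromethyl group, and O7-C8 joins the terminal oxygen to the alkyne carbon that bears the ester group. C9-N4, a triple bond in the nitrile oxide, drops to a double bond. C2-C8, the triple bond of the alkyne, also drops to a double bond. N4-O7 is drawn as a single bond on both sides of the arrow. The product `COC(=O)[c:8]1[o:7][n:4][c:9](-c2ccccc2F)[c:2]1C(F)(F)F` carries no formal charges. Its ring has five atoms, in the sequence C8, O7, N4, C9, C2, and the ring closes through the bond from C2 back to C8. Each substituent stays on its carbon: the ester group on C8, the trifluoromethyl group on C2, the fluorophenyl group on C9. C2 lies between C8 and C9, so the trifluoromethyl group has the ester group on one side and the fluorophenyl group on the other. The ring oxygen O7 is bonded to the carbon that bears the ester group, and the ring nitrogen N4 to the carbon that bears the fluorophenyl group. At the saddle point the reacting atoms C9, N4, O7, C8 and C2 form a ring of five atoms. A bond's progress is the share made of its change in Wiberg bond order from end to end of the path; the energies, electronic, in the gas phase, at B3LYP-D3(BJ)/def2-SVP, count from the complex of the two partners. This step's barrier is 16.4 kcal/mol and its reaction energy -70.7 kcal/mol. The saddle point has C9-C2 at 2.22 Å (bond order 0.26) and O7-C8 at 2.28 Å (bond order 0.20). There the two forming bonds have come 19% of their way on the mean; in its class, 118 steps computed alike, the median is 18% and eight of ten lie between 16% and 20%: this step lies at the upper edge of that span. These steps split at their median reaction energy, -76.2 kcal/mol: the more downhill half has its saddle points at a median of 17%, the other half at 19%: in this class the bonds have come less far at the saddle points of the more downhill steps; this step is of the less downhill half. The 87 classes computed alike, cut in three by their median reaction energies: in the most downhill third (-107.9 kcal/mol to -31.5 kcal/mol) the classes' saddle points lie at a median of 27%, in the middle third at 39%, in the third at the uphill end (-9.5 kcal/mol to +39.7 kcal/mol) at 51%; this step's class, at -76.2 kcal/mol, is of the first third; for related steps textbooks know this direction, the more downhill the earlier the saddle point, as the Hammond postulate.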